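What the forecaster could see was the structures, the bonds that change, the level and the medium; what it could not see was any number from the calculation. The reaction as drawn is `COc1cc2c(cc1OC)CN(C(=O)[C@H](C(C)(C)C)[N@@H+:6](Cc1ccccn1)[C@:5](Oc1ccccc1)(OC(C)(C)C)[O-:8])CC2.[nH:9]1cccc[c:2]1=[O:3]>>C1c2cc(OC)c(OC)cc2CCN1C([C@@H]([N:6](Cc1ncccc1)[C@:5](OC(C)(C)C)([OH:8])Oc1ccccc1)C(C)(C)C)=O.c1ccc[n:9][c:2]1[OH:3]`. The change drawn is a proton relay through 2-pyridone that turns a zwitterionic tetrahedral adduct into the neutral one.

In the substrate, N6 carries H6 and a positive charge, and O8 on C5 carries a negative charge. C5 also bears a phenoxy group and a tert-butoxy group. In the pyridone, N9 carries H9, and C2 bears O3 as a carbonyl oxygen. Two bonds form, O8-H9 and H6-O3, and two break, N6-H6 and N9-H9. On the product side, O8 and O3 are hydroxy oxygens, N6 is a neutral amine nitrogen and N9 is a bare ring nitrogen.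

The forecaster reasoned that the partners would be preorganised in a cyclic arrangement, which should allow fairly straight transfers of both protons. Only small motions of the heavy atoms should be needed, and that should keep the intrinsic barrier down. Loss of zero-point energy in the two moving protons should reduce the barrier further, while tightening of the ring should add an entropic cost. The forecaster judged O8 to be the strongest base present and thought the two other oxygens on C5 would temper it. It also judged the pyridone's N9-H9 bond to be fairly acidic. H9 should therefore move first. This should build pyridonate character on O3, which should then pull H6 off N6. The forecaster pictured a saddle point with H9 nearly shared and H6 only partly transferred. It assumed a strong contact between H6 and the carbonyl oxygen in the reactant, which should keep the stretch of N6-H6 small.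

A neural network potential named OrbMol v2 gave energies and structures. Energies are gas-phase free energy (low modes treated after Grimme, at 298 K and 1 atm), measured from the minimum at the start of the path; at the reactant end the molecules lie together as one complex. The calculation gives this relay a barrier that comes to 5.7 kcal/mol. The blind forecast of 3.0 kcal/mol for the barrier ended up 2.7 kcal/mol too low. Computed alongside it is a 2.5 kcal/mol reaction energy from start to end of the path, the products staying together as one complex. Only one starting arrangement and conformer of the partners was followed.

The geometry of the saddle point comes next, with the two new bonds as the opening question. O8-H9 at the transition state, 1.06 Å, is shorter than H6-O3, 1.31 Å. In the products the optimised structures have O8-H9 measuring 1.00 Å at the product end of the path and H6-O3 at 0.99 Å in the path's last minimum.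

Bond orders are Wiberg's, computed with GFN2-xTB. For the two forming bonds, the saddle point shows an O8-H9 bond order of 0.64 at the transition state and an H6-O3 bond order of 0.35. For the two breaking bonds, it shows an N6-H6 bond order of 0.52 and an N9-H9 bond order of 0.21. Among the bonds between heavy atoms, the same structure has a C5-O8 bond order of 1.09, an N6-C5 bond order of 0.86 and an O3-C2 bond order of 1.30.

The two breaking bonds remain, each measured in two pictures. The substrate has N6-H6 measuring 1.04 Å at the reactant end, and the saddle point has N6-H6 measuring 1.21 Å at the transition state. The guess of 1.17 Å for N6-H6 proved 0.04 Å too short. The pyridone has N9-H9 at 1.04 Å in the path's first minimum, and the saddle point has N9-H9 at 1.50 Å at the transition state. The forecast of 1.30 Å for N9-H9 lay 0.20 Å too short. The potential imitates ωB97M-V with def2-TZVPD. To match DFT on similar steps, the energy of the saddle point was lowered by three tenths of a kcal/mol.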